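Which bonds have to be made and broken in `C[N-:7][N+:4]#[C:9]c1ccccc1.c1coc([CH:5]=[O:3])n1>>C[N:7]1[N:4]=[C:9](c2ccccc2)[O:3][C@@H:5]1c1ncco1`? C9-O3 forms and N7-C5 forms. O3-C5 drops to a single bond. C9-N4 is drawn triple on the left and double on the right. No bond is drawn as broken.

What do the atoms carry? N7 bears the methyl group and the formal negative charge, N4 bears the formal positive charge, and C9 bears the phenyl ring. C5 is the aldehyde carbon, attached to a five-membered ring that holds one oxygen and one nitrogen, and O3 is the oxygen of that aldehyde group. In the product, N7, N4, C9, O3 and C5 close a new five-membered ring.

As drawn, from left to right, this step is a 1,3-dipolar cycloaddition of a nitrile imine to a carbonyl group.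

A careful reader asks for the level of any energy before accepting its value. The saddle point and the minima on both sides were optimised at B3LYP-D3(BJ)/def2-SVP in gas phase, and every other level in this text is a single point on those geometries. Two things have to be known. How high is the barrier? And how far does its value differ from one level to another, with the reaction energy asked about in the same breath?

Energies are given in electronic energy at B3LYP-D3(BJ)/def2-SVP in the gas phase and a barrier is counted from the complex of the two partners, unless something else is named. The reference for each shift is a 7.4 kcal/mol barrier above the complex of the two partners, in electronic energy at B3LYP-D3(BJ)/def2-SVP in the gas phase. For the whole step, the same structures yield a -42.6 kcal/mol reaction energy between the minima at the two ends of the path, in electronic energy at B3LYP-D3(BJ)/def2-SVP in the gas phase.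

Is that barrier a property of B3LYP-D3(BJ)/def2-SVP alone? The test begins with M06-2X/6-31G(d). On those geometries the calculation has a 6.7 kcal/mol barrier above the complex of the two partners, in electronic energy at M06-2X/6-31G(d)//B3LYP-D3(BJ)/def2-SVP in the gas phase. The whole step comes to a -54.8 kcal/mol reaction energy between the minima at the two ends of the path, in electronic energy at M06-2X/6-31G(d)//B3LYP-D3(BJ)/def2-SVP in the gas phase. How large is the shift? Set against B3LYP-D3(BJ)/def2-SVP, M06-2X/6-31G(d)//B3LYP-D3(BJ)/def2-SVP moves the barrier, counted from the complex of the two partners, by 0.7 kcal/mol: the two values count as about the same; both barriers are in electronic energy in the gas phase.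

The next functional to question is the one in PBE0-D3(BJ)/def2-TZVP. The saddle point now carries a 4.8 kcal/mol barrier above the complex of the two partners, in electronic energy at PBE0-D3(BJ)/def2-TZVP//B3LYP-D3(BJ)/def2-SVP in the gas phase. The two ends of the path stand at a -51.3 kcal/mol reaction energy between the minima at the two ends of the path, in electronic energy at PBE0-D3(BJ)/def2-TZVP//B3LYP-D3(BJ)/def2-SVP in the gas phase. What is the shift this time? Set against B3LYP-D3(BJ)/def2-SVP, PBE0-D3(BJ)/def2-TZVP//B3LYP-D3(BJ)/def2-SVP lowers the barrier, counted from the complex of the two partners, by 2.6 kcal/mol; both barriers are in electronic energy in the gas phase.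

Two levels remain, one functional with two basis sets, and each needs its own check. Take ωB97X-D/def2-SVP to begin with. Its barrier is an 8.1 kcal/mol barrier above the complex of the two partners, in electronic energy at ωB97X-D/def2-SVP//B3LYP-D3(BJ)/def2-SVP in the gas phase. Its value for the whole step is a -52.6 kcal/mol reaction energy between the minima at the two ends of the path, in electronic energy at ωB97X-D/def2-SVP//B3LYP-D3(BJ)/def2-SVP in the gas phase. Set against B3LYP-D3(BJ)/def2-SVP, ωB97X-D/def2-SVP//B3LYP-D3(BJ)/def2-SVP moves the barrier, counted from the complex of the two partners, by 0.7 kcal/mol: the two values count as about the same; both barriers are in electronic energy in the gas phase.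

What remains to be asked of ωB97X-D/def2-TZVP? The same three things. Its barrier is a 7.9 kcal/mol barrier above the complex of the two partners, in electronic energy at ωB97X-D/def2-TZVP//B3LYP-D3(BJ)/def2-SVP in the gas phase. Its value for the whole step is a -50.3 kcal/mol reaction energy between the minima at the two ends of the path, in electronic energy at ωB97X-D/def2-TZVP//B3LYP-D3(BJ)/def2-SVP in the gas phase. Set against B3LYP-D3(BJ)/def2-SVP, ωB97X-D/def2-TZVP//B3LYP-D3(BJ)/def2-SVP moves the barrier, counted from the complex of the two partners, by 0.5 kcal/mol: the two values count as about the same; both barriers are in electronic energy in the gas phase.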